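Hydrogen is the sole substituent on the two ends of one partner, and a methylene linker to an imide nitrogen stands next to the reacting carbons of the other, in the step drawn as `[CH:6]#[N+:4][NH-:7].O=C1C=CC(=O)N1C[CH:3]=[CH2:1]>>O=C1C=CC(=O)N1C[C@H:3]1[NH:7][N:4]=[CH:6][CH2:1]1`. The step drawn here, read from left to right, is a 1,3-dipolar cycloaddition of a nitrile imine to an alkene. One molecule on the left is a chain of three heavy atoms: C6 carries one hydrogen and is triply bonded to N4, which bears the formal positive charge, while N7 carries one hydrogen and the formal negative charge. The other molecule is an alkene. C1 is its terminal methylene end, and C3 carries one hydrogen and the methylene group that leads to the nitrogen of a five-membered cyclic imide. On the right stands a single molecule, in which C3, N7, N4, C6 and C1 make up a five-membered ring. Two bonds are new there: C6-C1 joins the carbon end of the chain to the methylene end of the alkene, and N7-C3 joins the nitrogen end of the chain to the substituted alkene carbon. C1-C3 drops to a single bond, and C6-N4, triple on the left, is drawn double on the right. The formal charges on N4 and N7 are gone. No connection between two atoms is lost. C3 is a stereocentre in the product, drawn with one configuration. For both reaction energies the reactant side's energy is taken off the product side's: a difference between the separate, relaxed molecules of the two sides; the class is one in which two molecules become one; the level is B3LYP-D3(BJ)/def2-SVP in the gas phase, for geometries and harmonic frequencies too; each species counts as an ideal gas at 1 atm, 298.15 K. The correction of this step is +19.9 kcal/mol: its reaction energy is -68.3 kcal/mol in electronic energy and -48.4 kcal/mol in free energy. Two molecules end as one, so free motion has turned into vibration: the entropy term alone comes to +15.1 kcal/mol; the rest of the correction, +4.8 kcal/mol, is zero-point energy and thermal enthalpy. Over all 22,021 computed steps in which two molecules become one, whatever their class, none larger than 28 non-hydrogen atoms, the middle one of the corrections is +18.1 kcal/mol; four in five stay between +16.1 kcal/mol and +19.7 kcal/mol; for a step whose class is not counted, that gives: electronic reaction energy plus 18.1 kcal/mol, margin 2.0 kcal/mol. That count is mostly of cycloadditions, though, and a whole class of any kind can lie outside its margin, often at about 15 kcal/mol. In this one class 324 steps are counted: median correction +19.0 kcal/mol, four fifths of them between +18.1 kcal/mol and +20.4 kcal/mol; this step lies inside that range. With the class known, add 19.0 kcal/mol to a further step's electronic reaction energy to get the one in free energy, with a margin of 1.4 kcal/mol (how far that range reaches from its median); the margins told here describe the correction's spread, not the reaction energy's accuracy. For this step the coarser estimate is -50.2 kcal/mol, the computed value -48.4 kcal/mol: 1.8 kcal/mol away, inside the coarser rule's margin of 2.0 kcal/mol. By the class's median, -68.3 kcal/mol plus 19.0 kcal/mol, the estimate for this step is -49.3 kcal/mol: a gap of 0.9 kcal/mol to the computed -48.4 kcal/mol, inside the class's margin of 1.4 kcal/mol; here the class's rule comes nearer.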